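What changes, bond by bond, when this ring compound gives up carbon monoxide, and what can be said of its barrier?

Start with the groups at the reacting atoms, which can be read from the drawing: `C[Si](C)(C)O[C:7]1=[C:1](C(F)(F)F)[O:8][C:4](=[O:3])[C:9]1=[O:6]>>C[Si](C)(C)O[C:7]([C:1](C(F)(F)F)=[O:8])=[C:9]=[O:6].[C-:4]#[O+:3]`.

The step drawn here, read from left to right, is a loss of carbon monoxide from a furan-2,3-dione to an alpha-oxoketene.

In the reactant, C7 carries a trimethylsilyloxy group through its oxygen and is double-bonded to C1. C1 carries a trifluoromethyl group and is joined to O8. C4 and C9 are neighbouring carbonyl carbons, with O3 on C4 and O6 on C9. O8 links C1 to C4, and C9 links C4 to C7, giving a ring of five atoms: C7, C1, O8, C4 and C9.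

Two bonds break, O8-C4 and C4-C9, and these are the two ring bonds at C4. C4 leaves with O3 as carbon monoxide. As drawn, C4-O3 is a double bond in the reactant and a triple bond in carbon monoxide, with a formal negative charge on C4 and a formal positive charge on O3. The ring is gone in the open-chain product. O8-C1 rises to a double bond, the carbonyl group of the product at C1. C7-C1 drops to a single bond. C9-C7 rises to a double bond, and C9 now stands between C7 and O6 as the central carbon of the ketene unit.

Every barrier here is an electronic energy at B3LYP-D3(BJ)/def2-SVP; the geometries are those optimised in the gas phase, and a solvent model enters by single-point energies on them; a barrier is counted from the reactant at its lowest located minimum.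

This step's barrier stands at 32.1 kcal/mol in the gas phase and at 32.8 kcal/mol in a conductor-like polarizable continuum model of toluene: the change of medium shifts the barrier by +0.7 kcal/mol.

With 368 steps of this class counted, a median shift of +1.7 kcal/mol is found, and a span of +0.9 kcal/mol to +2.0 kcal/mol for eight of ten; this step belongs to those counted and lies below that span.

If a further step of this class is in question, add 1.7 kcal/mol to its barrier in the gas phase to estimate the one in the conductor-like model of toluene; the margin on that is 0.8 kcal/mol, the farthest that the span runs from its median; the margin is as wide as the shift scatters in the class and says nothing of a model's accuracy.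

For the step at hand, 32.1 kcal/mol plus 1.7 kcal/mol gives 33.8 kcal/mol; in the conductor-like model of toluene the calculation finds 32.8 kcal/mol, and that leaves 1.0 kcal/mol, outside the margin; with nothing added the gap would be 0.7 kcal/mol: on this step the rule does worse than leaving the barrier as it is.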